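Which bonds have to be broken and made in `CC[C:8]1=[C:7](C)[N:9](C)[C:2](=[O:5])[C:4]1=O>>CC[C:8](/[C:7](C)=[N:9]/C)=[C:4]=O.[C-:2]#[O+:5]`, and do N9-C2 and C2-C4 both go?

The step drawn here, read from left to right, is a loss of carbon monoxide from a pyrrole-2,3-dione to an imidoylketene.

Let us take it patiently, atom by atom. Two bonds break, N9-C2 and C2-C4, and no new bond joins atoms that were apart. The reactant is a five-membered ring of N9, C2, C4, C8 and C7. N9 carries a methyl group, C7 carries a methyl group, and C8 carries an ethyl group. C2 is a carbonyl carbon with O5 on it, bonded to N9 and to C4; C4 is a second carbonyl carbon, bonded to C8. With both of its ring bonds gone, C2 has O5 as its only partner, in `[C-:2]#[O+:5]`: C2-O5, double in the reactant, is drawn triple there, with a formal negative charge on C2 and a formal positive charge on O5. The other product is the open chain `CC[C:8](=[C:4]=O)/[C:7](C)=[N:9]/C`. N9-C7 rises to a double bond. C8-C7 drops to a single bond. C4-C8 rises to a double bond, and C4 then stands between two double bonds, one to C8 and one to its oxygen.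

The zero of every barrier is the reactant at its lowest located minimum; the structures are the gas-phase ones throughout, and a solvent model is laid on them in single-point calculations; the level is B3LYP-D3(BJ)/def2-SVP throughout, and the kind of energy is electronic. For this step a barrier of 51.4 kcal/mol in the gas phase stands beside one of 56.5 kcal/mol in a conductor-like polarizable continuum model of acetonitrile, and the shift is +5.1 kcal/mol. Among the steps counted for the class, 245 in all, a median shift of +5.1 kcal/mol is found, and a span of +4.0 kcal/mol to +6.0 kcal/mol for eight of ten; this step belongs to those counted and lies within that span. For a further step that belongs to this class, to get the barrier in the conductor-like model of acetonitrile, add 5.1 kcal/mol to the one in the gas phase; the margin on that is 1.1 kcal/mol (so far does the span reach from its median); the margin is as wide as the shift scatters in the class and says nothing of a model's accuracy. Put to this step, the rule gives 51.4 kcal/mol plus 5.1 kcal/mol, or 56.5 kcal/mol: to the tenth the barrier computed in the conductor-like model of acetonitrile; without the 5.1 kcal/mol of the rule the gap is 5.1 kcal/mol.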